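Which groups sit on or next to the reacting atoms? The reaction as drawn is `CCC(=O)/[CH:9]=[CH:7]/[CH2:3][N+:6](C)(C)[O-:5]>>CCC(=O)[C@H:9]([CH:7]=[CH2:3])[O:5][N:6](C)C`.

The step drawn here, read from left to right, is a [2,3]-Meisenheimer rearrangement of an allylic amine oxide.

What stands on the left? The reactant `CCC(=O)/[CH:9]=[CH:7]/[CH2:3][N+:6](C)(C)[O-:5]` is an open chain. At one end, N6 carries a formal positive charge, two methyl groups and O5, and O5 carries a formal negative charge. N6 is bonded to the methylene carbon C3. C3 is attached to C7 of the trans double bond C9-C7, and C9 bears the carbonyl group of an ethyl ketone.

What stands on the right? The product `[CH2:3]=[CH:7][C@H:9]([O:5][N:6](C)C)C(=O)CC` is again one molecule, and it carries no formal charges. C9 is a stereocentre, drawn in one configuration, and it bears O5, the carbonyl group, C7 and one hydrogen. C3 is a terminal methylene group.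

Which bonds are new and which are gone? C9-O5 forms, joining the carbon next to the carbonyl group to the oxygen of the amine oxide. C3-N6 breaks, at the opposite end of the three-carbon unit C9, C7, C3. Within that unit, C7-C3 rises to a double bond and C9-C7 drops to a single bond.

Throughout this class one molecule becomes another; a single level serves throughout, B3LYP-D3(BJ)/def2-SVP in the gas phase, for geometries and harmonic frequencies too; for both reaction energies the reactant side's energy is taken off the product side's: a difference between the reactant and the product, each at its lowest located minimum.

A correction of -1.1 kcal/mol leads from this step's reaction energy of -12.7 kcal/mol in electronic energy to -13.8 kcal/mol with zero-point energy.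

Every vibration keeps some energy even at absolute zero, its zero-point energy; as many molecules leave as entered, and what changes is how stiff the vibrations are.

Over all 14,077 computed steps in which one molecule becomes another, whatever their class, none larger than 26 non-hydrogen atoms, around a median of 0.0 kcal/mol, four in five of the corrections lie from -0.9 kcal/mol to +1.8 kcal/mol; for a step whose class is not counted, that gives: the electronic reaction energy as it stands, margin 1.8 kcal/mol.

In this class by itself 33 steps are counted: a median correction of -0.7 kcal/mol, with four in five from -1.0 kcal/mol to -0.1 kcal/mol; this step lies under that range.

The reaction energy with zero-point energy of a further step of this class is estimated by its electronic reaction energy less 0.7 kcal/mol, the margin being 0.6 kcal/mol, that range's farthest reach from its median; the two margins come from how far the corrections scatter; the error of the level itself is in neither.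

This step by the coarser rule: -12.7 kcal/mol unchanged, against -13.8 kcal/mol from the calculation, a gap of 1.1 kcal/mol, inside that rule's margin of 1.8 kcal/mol.

The class's rule on this step: -12.7 kcal/mol less 0.7 kcal/mol gives -13.4 kcal/mol, 0.4 kcal/mol from the computed -13.8 kcal/mol, inside the class's margin of 0.6 kcal/mol; on this step the class's rule is the closer of the two; a step beyond the end of the class's range that lies nearer the median can still lie inside the class's margin, which is that range's longer side.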